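Read from the structures, `CCC[C:9]#[N+:5][S-:6].C[CH:4]=[CH2:1]>>CCC[C:9]1=[N:5][S:6][C@@H:4](C)[CH2:1]1` has a propyl group on C9 of the nitrile sulfide and a methyl group on C4 of propene, while C1 is a methylene end. The step drawn here, read from left to right, is a 1,3-dipolar cycloaddition of a nitrile sulfide to an alkene. In the nitrile sulfide, C9 is triply bonded to N5, which carries a formal positive charge, and S6, bonded to N5 alone, carries a formal negative charge. Two bonds form: C9-C1 joins the propyl-bearing carbon to the methylene end, and S6-C4 joins sulfur to the methyl-bearing carbon. C1-C4 drops to a single bond, and C9-N5 is drawn double in the product. The product carries no formal charges. Its five-membered ring holds C9, N5, S6, C4 and C1, and C4 is a stereocentre bearing methyl and hydrogen, drawn as one configuration. Every barrier here is an electronic energy at B3LYP-D3(BJ)/def2-SVP; as its zero a barrier has the separated molecules; the geometries are those optimised in the gas phase, and a solvent model enters by single-point energies on them. For this step a barrier of 4.7 kcal/mol in the gas phase stands beside one of 6.2 kcal/mol in a conductor-like polarizable continuum model of toluene; the shift with the change of medium is +1.5 kcal/mol. Looking at all 570 counted steps of this class, the shifts centre on a median of +1.4 kcal/mol, with eight of ten inside +0.9 kcal/mol to +2.3 kcal/mol; this step is one of the counted; it lies within that span. For a further step that belongs to this class, its barrier in the gas phase plus 1.4 kcal/mol stands for the one in the conductor-like model of toluene; the margin on that is 0.9 kcal/mol, the farthest that the span runs from its median; what the margin covers is the shift's spread among the counted steps, not a model's error; the margin of this class is larger than half of its median shift (0.9 kcal/mol against 1.4 kcal/mol): in eight of ten counted steps the barrier shifts the same way, by +0.9 kcal/mol at one end and +2.3 kcal/mol at the other. Taking this step as the case, 4.7 kcal/mol plus 1.4 kcal/mol is 6.1 kcal/mol, beside 6.2 kcal/mol computed in the conductor-like model of toluene; the gap, 0.1 kcal/mol, lies inside the margin; had nothing been added, 1.5 kcal/mol would lie between the two.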